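The forecaster reasoned from `o1c2cc(OC[C:2]#[CH:7])ccc2cc1[C@@H](c1ccc(cc1)Cl)n1cncn1.C1([N:1]=[N+:8]=[N-:9])CCCCC1>>O(C[c:2]1[cH:7][n:1](C2CCCCC2)[n:8][n:9]1)c1ccc2cc([C@H](n3cncn3)c3ccc(cc3)Cl)oc2c1` that the alkyne and the azide should both have to bend substantially, and that this bending should be the main cost. The forecaster had the drawings, the bonds that change, the method and what was asked, but no number. Read left to right, the step is a cycloaddition of an azide to a terminal alkyne that gives the 1,4-triazole.

What do the structures show? The terminal carbon C7 carries a hydrogen, and C2 carries the methylene group that joins the alkyne to an oxygen. N1 carries the cyclohexyl ring, and N9 is the terminal nitrogen of the azide. C7-N1 forms and C2-N9 forms.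

How high should the barrier be? The forecaster judged the large remote part of the substrate to matter little electronically. It reasoned that the oxygen near the alkyne should offer no strong activation. It thought contacts between the remote part and the cyclohexyl ring might bind the reactants through dispersion, and that this would slightly raise the barrier. The forecaster reasoned that a barrier counted from such a bound pair should come out on the upper side of its estimate.

How long should the forming bonds be at the saddle point? The forecaster expected C7-N1 to be the shorter of the two, since N1 should carry the larger orbital coefficient and C7 should be open to attack. It expected C2-N9 to be the longer one.

How high is the barrier in the calculation? Coordinates and energies were computed with OrbMol v2, a neural network potential. The potential approximates ωB97M-V with def2-TZVPD. A small network taught on related steps at the potential's target DFT level corrected geometries and energies alike. The zero is the partners' complex, in gas-phase electronic energy. The calculation arrives at a barrier that comes to 26.4 kcal/mol. The blind guess of 22.0 kcal/mol for the barrier proved 4.4 kcal/mol too low. One arrangement and conformer of the partners was followed, and a lower one may exist.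

What is the energy balance of the step? In the product, C7 and N1 are bonded, C2 and N9 are bonded, and the triazole ring is closed. The step has a reaction energy that comes to -69.6 kcal/mol from the first minimum to the last.

What do the new bonds look like in the product? The computed structure shows C7-N1 measuring 1.35 Å at the path's product end and C2-N9 at 1.35 Å at the path's end.

How much bonding do the two new contacts show at the transition state? The charges and the Wiberg bond orders were computed with GFN2-xTB. The saddle point has a bond order of 0.27 for C7-N1 in the transition structure and a bond order of 0.28 for C2-N9.

What of the bonds inside the reacting alkyne and azide? The same structure carries a bond order of 2.57 for C7-C2, a bond order of 1.50 for N1-N8 and a bond order of 2.04 for N8-N9.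

Now the distances at the transition state. The optimised structure places C7-N1 at 2.11 Å at the saddle. The guess of 2.05 Å for C7-N1 lay 0.06 Å too short. The other forming bond appears as C2-N9 at 2.13 Å in the transition structure. The guess of 2.25 Å for C2-N9 ended up 0.12 Å too long.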